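`C[O:1][C:4](C)(C)[N:2](O)[OH:8]`

Look first at what sits around the reacting atoms. In both reactants C4 carries two methyl groups, the methoxy oxygen O1 and the nitrogen N2, and N2 carries the hydroxyl oxygen O8. Here is the hydroxy member: `C[O:1][C:4](C)(C)[N:2](O)[OH:8]>>C[O:1][N:2](O)[C:4](C)(C)[OH:8]`. And here is the hydrogen member: `C[O:1][C:4](C)(C)[NH:2][OH:8]>>C[O:1][NH:2][C:4](C)(C)[OH:8]`. Which bonds change? N2-O1 forms and C4-O8 forms, while N2-O8 breaks and C4-O1 breaks. The four reacting atoms make a ring of four at the saddle point. What is the one change between the two members? The remaining group on N2 is a second hydroxyl in one and a hydrogen in the other. It sits directly on an atom that receives one bond and gives up another.

What would you say from the drawings alone? The forecaster reasoned that the lone pair on nitrogen donates into the bond from carbon to the methoxy oxygen and weakens it. It reasoned that a hydrogen on nitrogen would leave that lone pair available, while a second hydroxyl should draw density away and keep that bond tighter. The forecaster pictured three oxygens gathered round the nitrogen at the saddle point and expected extra lone-pair repulsion there. It thought that the extra hydroxyl might weaken the breaking nitrogen-oxygen bond a little, but that the other two effects should count for more. The forecaster assumed that the methyl groups on carbon would cancel between the members.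

Now you need energies, and a convention comes with them: the level is B3LYP-D3/TZVP in the gas phase and the energies are given in electronic energy, unless something else is named; a barrier is counted from the reactant as the data set optimised it on its own. The energies are the RGD1 data set's own, at B3LYP-D3/TZVP; the set assigned each saddle point to its reaction with a trained classifier and reports no path followed from any of them at a DFT level; bond orders and charges are ours, at B3LYP-D3(BJ)/def2-SVP on the data set's geometries. For the pair the calculation gives this result: the barrier in electronic energy at B3LYP-D3/TZVP in the gas phase (above the reactant as the data set optimised it on its own) of the hydroxy member lies 7.0 kcal/mol below that of the hydrogen member. On which member has which barrier: the blind forecast that the hydrogen member would have the lower barrier does not hold: the barrier in electronic energy at B3LYP-D3/TZVP in the gas phase (above the reactant as the data set optimised it on its own) for the hydroxy member, 61.8 kcal/mol, is lower than that for the hydrogen member, 68.8 kcal/mol. On the size of the gap: the blind forecast of 3.0 kcal/mol for the gap by which the hydrogen member would lie below the other, both barriers taken in electronic energy at B3LYP-D3/TZVP in the gas phase (above the reactant as the data set optimised it on its own), came out 10.0 kcal/mol too large.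

Next, set the two saddle points side by side. A word on the yardstick: bond orders are Wiberg bond orders in the IAO basis, at B3LYP-D3(BJ)/def2-SVP on the data set's geometries. The varied group stands on N2. The bond to ask about is N2-O8, and the calculation finds that N2-O8 at the transition state of the hydrogen member, 1.93 Å, is shorter than that bond at the transition state of the hydroxy member, 2.02 Å. The other bond at N2 is N2-O1, where N2-O1 at the transition state of the hydrogen member, 1.96 Å, is shorter than that bond at the transition state of the hydroxy member, 2.07 Å. What stays put? The calculation finds that the two members are about the same in the C4-O1 distance and the mean share of their change in bond order that the four forming and breaking bonds have made, all at the transition state. Within the hydroxy member, N2-O8 is further along than N2-O1 at the transition state of the hydroxy member, and at the transition state of the hydroxy member, N2-O8 and C4-O1 are about equally far along. Within the hydrogen member, at the transition state of the hydrogen member, N2-O8 is further along than C4-O8, and C4-O1 is further along than N2-O1 at the transition state of the hydrogen member. How evenly do the four bonds change? By the calculation, the synchronicity at the transition state of the hydrogen member, 0.81, is larger than that at the transition state of the hydroxy member, 0.75. On the position of the saddle point, the transition state is central in both members. For the two product sides the calculation finds that the reaction energy in electronic energy at B3LYP-D3/TZVP in the gas phase (between the molecules of the two sides, each as the data set optimised it on its own) for the hydroxy member, -6.0 kcal/mol, is lower than that for the hydrogen member, -0.9 kcal/mol. And the N2-O8 distance at the transition state, set beside the barrier?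

In this pair the lower barrier in electronic energy at B3LYP-D3/TZVP in the gas phase goes with the longer N2-O8 distance at the transition state.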